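Read as drawn, the reaction `CC[C:5]#[N+:4][CH2-:2].FC(F)(F)c1ccc([C:3]#[CH:6])cc1>>CC[C:5]1=[N:4][CH2:2][CH:6]=[C:3]1c1ccc(C(F)(F)F)cc1` joins two molecules. In `CC[C:5]#[N+:4][CH2-:2]` an ethyl group sits on C5, and C2 is a methylene end with the formal negative charge, while N4 between them bears the positive one. In `FC(F)(F)c1ccc([C:3]#[CH:6])cc1` the triple bond C3-C6 has hydrogen on C6 and the 4-(trifluoromethyl)phenyl group on C3. The tert-butyl member, `CC(C)(C)[C:3]#[CH:6]`, has the tert-butyl group on that same atom. Everything else is the same in both reactions. Two bonds form, C5-C3 and C2-C6. The product `CC[C:5]1=[N:4][CH2:2][CH:6]=[C:3]1c1ccc(C(F)(F)F)cc1` holds a five-membered ring. The group that changes therefore stands directly on an atom that gains a bond, and C6 next to it gains the other.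

The forecaster reasoned that the molecule with the methylene end would donate electrons and that any group making the alkyne a better acceptor would reduce the barrier. The forecaster argued that the aryl ring and its trifluoromethyl group would lower the empty orbital of the triple bond. The tert-butyl group was expected to raise that orbital and to press against the ethyl group on C5 as C5 approached C3. The forecaster concluded that the 4-(trifluoromethyl)phenyl member would have the lower barrier and that the gap would be clear.

What follows is electronic energy at ωB97M-V/def2-TZVP on geometries from B3LYP-D3(BJ)/def2-SVP in the gas phase, with each barrier counted from the separated molecules, wherever nothing else is named. As for the direction, the blind forecast that the 4-(trifluoromethyl)phenyl member would have the lower barrier holds: the barrier in electronic energy above the separated molecules at ωB97M-V/def2-TZVP//B3LYP-D3(BJ)/def2-SVP in the gas phase for the 4-(trifluoromethyl)phenyl member, 5.6 kcal/mol, is lower than that for the tert-butyl member, 8.2 kcal/mol. In the calculation, the barrier in electronic energy above the separated molecules at ωB97M-V/def2-TZVP//B3LYP-D3(BJ)/def2-SVP in the gas phase of the 4-(trifluoromethyl)phenyl member lies 2.6 kcal/mol below that of the tert-butyl member. On the size of that gap, the blind forecast of 5.0 kcal/mol for the gap by which the 4-(trifluoromethyl)phenyl member would lie below the other, both barriers taken in electronic energy above the separated molecules at ωB97M-V/def2-TZVP//B3LYP-D3(BJ)/def2-SVP in the gas phase, came out 2.4 kcal/mol too large. Beside these stands a second pair of barriers, and the barrier in electronic energy above the separated molecules at B3LYP-D3(BJ)/def2-SVP in the gas phase for the tert-butyl member, 6.0 kcal/mol, is higher than that for the 4-(trifluoromethyl)phenyl member, 2.5 kcal/mol.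

Turning to the saddle points, by bond order is meant the Wiberg bond order in the IAO basis, by charge the IAO charge, at B3LYP-D3(BJ)/def2-SVP. The transition state is early in both members. The group stands on C3, and the bond that reaches C3 is C5-C3. In the optimised structures, C5-C3 at the transition state of the 4-(trifluoromethyl)phenyl member, 2.52 Å, is shorter than that bond at the transition state of the tert-butyl member, 2.56 Å. The other new bond joins C2 to C6, the atom next to C3. Here C2-C6 at the transition state of the 4-(trifluoromethyl)phenyl member, 2.46 Å, is longer than that bond at the transition state of the tert-butyl member, 2.41 Å. For the tert-butyl member, C2-C6 and C5-C3 are about equally far along at the transition state of the tert-butyl member.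

The end of the step comes next, and the reaction energy in electronic energy between the separate, relaxed molecules of the two sides at ωB97M-V/def2-TZVP//B3LYP-D3(BJ)/def2-SVP in the gas phase for the tert-butyl member, -94.0 kcal/mol, is higher than that for the 4-(trifluoromethyl)phenyl member, -96.3 kcal/mol.

That leaves the four reacting carbons. On the alkyne side, the charge on C3 at the transition state of the tert-butyl member, -0.06 e, and that at the transition state of the 4-(trifluoromethyl)phenyl member, -0.06 e, are about the same. At its neighbour, the charge on C6 at the transition state of the 4-(trifluoromethyl)phenyl member, -0.23 e, is more positive than that at the transition state of the tert-butyl member, -0.27 e. At the ethyl-bearing end of the other molecule, the charge on C5 at the transition state of the 4-(trifluoromethyl)phenyl member, 0.07 e, is more positive than that at the transition state of the tert-butyl member, 0.01 e. At the methylene end, the charge on C2 at the transition state of the 4-(trifluoromethyl)phenyl member, -0.27 e, is more negative than that at the transition state of the tert-butyl member, -0.23 e. Does the charge on C2 go along with the barrier in this pair? In this pair the lower barrier in electronic energy above the separated molecules at ωB97M-V/def2-TZVP//B3LYP-D3(BJ)/def2-SVP in the gas phase goes with the more negative charge on C2 at the transition state.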